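I start at the reactant end of the path, with the two partners and every bond as drawn. On one side stands the diazo compound `C[C:5](C)=[N+:1]=[N-:8]`, on the other the alkyne `C[C:9]#[C:6]c1cccnc1`. The step as drawn is `C[C:5](C)=[N+:1]=[N-:8].C[C:9]#[C:6]c1cccnc1>>C[C:5]1(C)[N:1]=[N:8][C:9](C)=[C:6]1c1cccnc1`. The step drawn here, read from left to right, is a 1,3-dipolar cycloaddition of a diazo compound to an alkyne.

I read the labels one at a time. C5 carries two methyl groups and a double bond to N1. N1 holds the formal plus charge, and the terminal N8 holds the formal minus charge. In the alkyne, C9 carries a methyl group, C6 carries the pyridine ring, and a triple bond joins the two. The pyridine nitrogen has no label, and no bond to it is drawn to change.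

Now the bookkeeping. Two bonds form: C5-C6 and N8-C9. C5-N1 drops to a single bond. The triple bond C6-C9 becomes a double bond. N1-N8 is drawn double on both sides. The formal charges on N1 and N8 are gone in the product. I check the new ring by walking round it: C5 to N1, N1 to N8, N8 to C9, C9 to C6, C6 back to C5. That makes five atoms. C5 ends with four single bonds, to its two methyl groups, to N1 and to C6. I commit to that count.

Now I walk the path. The level is B3LYP-D3(BJ)/def2-SVP in the gas phase, the energies are given in electronic energy and a barrier is counted from the complex of the two partners, unless something else is named. By bond order is meant the Wiberg bond order in the IAO basis.

The atoms to watch are C5, C6, N8 and C9. Once 4% of the stretch of the path in which the bonds change lies behind, the electronic energy at B3LYP-D3(BJ)/def2-SVP in the gas phase has come to 10.9 kcal/mol above the complex of the two partners; C5-C6 measures 2.69 Å (bond order 0.05), N8-C9 measures 2.54 Å (0.07).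

Where does the transition state lie? The transition state lies at 34% of the stretch of the path in which the bonds change. How high is it? The climb comes out as a barrier that comes to 17.7 kcal/mol above the complex of the two partners, in electronic energy at B3LYP-D3(BJ)/def2-SVP in the gas phase. Beside it stands a barrier that comes to 18.6 kcal/mol above the complex of the two partners, in electronic energy at ωB97M-V/def2-TZVP//B3LYP-D3(BJ)/def2-SVP in the gas phase.

How far have the forming bonds come at the transition state? The two forming bonds have made 26% of their change in bond order at the transition state, on average: by that measure (under 40% early, over 60% late) it is early; where it lies on the way, in per cent of the stretch, is another measure. Does one of the two stand further on there? At the transition state, N8-C9 and C5-C6 are about equally far along.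

Do C5-C6 and N8-C9 change together or one after the other? Along the path C5-C6 and N8-C9 change together. C5-C6 has made half of its change by 52% of the stretch of the path in which the bonds change, and N8-C9 has made half of its change by 53% of that stretch. Along the path the bonds change in one stage.

I keep my eye on the same four atoms: C5, C6, N8 and C9. Once 73% of the stretch of the path in which the bonds change lies behind, the electronic energy at B3LYP-D3(BJ)/def2-SVP in the gas phase has come to 6.1 kcal/mol below the complex of the two partners; C5-C6 measures 1.89 Å (bond order 0.74), N8-C9 measures 1.77 Å (0.78).

The path goes on beyond the point at 73% of that stretch: the energy there is still 39.5 kcal/mol above the minimum at the product end of the path. The calculation gives a reaction energy of -45.6 kcal/mol between the minima at the two ends of the path, in electronic energy at B3LYP-D3(BJ)/def2-SVP in the gas phase.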